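The forecaster's first thought on these structures: an unactivated aldehyde would make a poor partner for a diene.

I need the drawing in front of me before I go on. Here it is: `C/[CH:4]=[CH:6]/[CH:9]=[CH:3]/Cl.c1cc(C[CH:5]=[O:7])ccn1>>C[C@@H:4]1[CH:6]=[CH:9][C@H:3](Cl)[O:7][C@@H:5]1Cc1ccncc1`. As drawn, from left to right, this step is a hetero-Diels-Alder reaction of a diene with a heterodienophile. Partner A is `C/[CH:4]=[CH:6]/[CH:9]=[CH:3]/Cl`, which bears C3, C4, C6 and C9, and partner B is `[O:7]=[CH:5]Cc1ccncc1`, which bears C5 and O7.

I take the drawing atom by atom. C3 carries the chlorine. C4 carries the methyl group. These two carbons are the ends of the diene, and C6 and C9 are its inner carbons. C5 is the carbonyl carbon and O7 is its oxygen. A methylene arm links C5 to the pyridine ring. That ring keeps all its bonds as drawn.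

Now the changes. Two bonds form: C4-C5 and C3-O7. C5-O7 drops to a single bond. C4-C6 drops to a single bond. C9-C3 drops to a single bond as well. C6-C9 rises to a double bond. The atoms C3, C9, C6, C4, C5 and O7 close a six-membered ring. The chlorine stays on C3 and the methyl group stays on C4. The product as drawn has stereocentres at C3, C4 and C5. I commit to that reading.

One more thing from the path itself. This is the endo path, and the reacting atoms form a ring of six atoms at the transition state.

Back to the forecaster. The forecaster reasoned that a chlorine on the diene would be neither strongly donating nor strongly accepting. The forecaster concluded that the barrier should be high for such a pair. The forecaster thought that the chlorine would make C3 electrophilic. Its lone pairs should also stabilise a developing partial positive charge at that carbon. The carbonyl oxygen should be the nucleophilic end of its bond. The forecaster expected C3-O7 to be short at the transition state. C4 and C5 were thought to be less matched in polarity. C4-C5 should therefore lag and stay long. The forecaster judged that the transition state would be central. It reasoned from a fairly high barrier and an energy release expected to be modest.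

Now I open the calculation. Height comes first. What follows is electronic energy at ωB97M-V/def2-TZVP on geometries from B3LYP-D3(BJ)/def2-SVP in the gas phase, with each barrier counted from the separated molecules, wherever nothing else is named. I note a 16.1 kcal/mol barrier above the separated molecules, in electronic energy at B3LYP-D3(BJ)/def2-SVP in the gas phase. I commit to a 22.1 kcal/mol barrier above the separated molecules, in electronic energy at ωB97M-V/def2-TZVP//B3LYP-D3(BJ)/def2-SVP in the gas phase. The blind forecast of 26.0 kcal/mol for the barrier in electronic energy above the separated molecules at ωB97M-V/def2-TZVP//B3LYP-D3(BJ)/def2-SVP in the gas phase came out 3.9 kcal/mol too high.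

I fix the far end of the step next. Across the step the calculation has a -27.8 kcal/mol reaction energy between the separate, relaxed molecules of the two sides, in electronic energy at ωB97M-V/def2-TZVP//B3LYP-D3(BJ)/def2-SVP in the gas phase.

What goes into the climb? I split it between the two partners. The electronic distortion energy of partner B at B3LYP-D3(BJ)/def2-SVP in the gas phase, 17.7 kcal/mol, is smaller than that of partner A, 27.9 kcal/mol. Contact between them brings an electronic interaction energy of -29.6 kcal/mol between the two distorted partners at the transition state at B3LYP-D3(BJ)/def2-SVP in the gas phase.

The orbitals come next. I set the HOMO of partner A at -6.2 eV at B3LYP-D3(BJ)/def2-SVP beside the LUMO of partner B at -1.1 eV at B3LYP-D3(BJ)/def2-SVP. The gap from the HOMO of partner B to the LUMO of partner A at B3LYP-D3(BJ)/def2-SVP, 5.9 eV, is larger than the gap from the HOMO of partner A to the LUMO of partner B at B3LYP-D3(BJ)/def2-SVP, 5.1 eV.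

Now the geometry of the saddle point, one bond at a time. I begin with the carbon-carbon bond. The optimised structure has C4-C5 at 1.96 Å at the transition state. The forecast of 2.38 Å for C4-C5 came out 0.42 Å too long. I turn to the carbon-oxygen bond. Here the calculation places C3-O7 at 2.08 Å. The forecast of 1.92 Å for C3-O7 came out 0.16 Å too short. I set those against the finished ring: C4-C5 at 1.54 Å at the product end of the path and C3-O7 at 1.37 Å.

Lengths are one measure, and bond orders are another. By bond order is meant the Wiberg bond order in the IAO basis, by charge the IAO charge, at B3LYP-D3(BJ)/def2-SVP. The two new links carry C4-C5 with a bond order of 0.52 at the transition state and C3-O7 with a bond order of 0.32. At the transition state, C4-C5 is further along than C3-O7. Along the diene frame I read C6-C9 with a bond order of 1.44 at the transition state, C4-C6 with a bond order of 1.33 and C9-C3 with a bond order of 1.43. The carbonyl shows C5-O7 with a bond order of 1.40.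

Charge next. Partner A has given up 0.25 e of charge at the transition state, and partner B has taken up 0.25 e of charge at the transition state.

I walk the path from end to end, and the path has a single stage.

One question remains: how far along is the saddle point? C4-C5 has covered 52% of the way to its product bond order at the transition state, and C3-O7 has covered 30% of the way to its product bond order. The two forming bonds have made 41% of their change in bond order on average. The blind forecast that the transition state would be central holds: the transition state is central.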